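The ring in which the bonds change, a chair of six atoms at the transition state, is marked by the labels of `Oc1ccc(/[CH:3]=[CH:2]\[O:9][CH2:5][CH:8]=[CH2:7])cc1>>Oc1ccc([C@@H:3]([CH2:7][CH:8]=[CH2:5])[CH:2]=[O:9])cc1`. Which atoms are they, and how are they linked in the reactant?

C3 carries a hydrogen and the para-hydroxyphenyl group, and it stands in a double bond to C2. C2 is bonded to the ether oxygen O9, O9 to the methylene carbon C5, and C5 to C8. C8 stands in a double bond to the terminal carbon C7. The reactant is thus an open chain with C3 and C7 at its two ends, and no bond joins these two atoms as drawn. What must happen for this chain to reach the product?

In the product, C3 is bonded to C7, and O9 has lost its link to C5. So C3-C7 forms and O9-C5 breaks: one bond forms and one bond breaks. C3 now carries four different groups, and the product is drawn with one configuration at this carbon. What becomes of the other four bonds of the chain?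

On the oxygen side, C2-O9 rises to a double bond, which makes C2 the carbon of an aldehyde group, and C3-C2 drops to a single bond. On the other side, C5-C8 rises to a double bond and C8-C7 drops to a single bond. The three-carbon fragment has therefore changed ends: C5, the methylene carbon on oxygen in the reactant, is the terminal alkene carbon of the product, and C7, the terminal alkene carbon of the reactant, is the methylene carbon on C3. The para-hydroxyphenyl group carries no labels, and none of its bonds changes. How high is the barrier of this step?

Each number in a solvent rests on single points at the gas-phase geometries, in electronic energy at B3LYP-D3(BJ)/def2-SVP, and is set against the gas phase; the barrier is counted from the minimum at the reactant end of the path; up to 0.5 kcal/mol counts as about the same.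

The calculation finds a barrier of 24.7 kcal/mol in the gas phase for this step.

With the conductor-like model, acetonitrile lowers the barrier by 0.3 kcal/mol; toluene lowers it by 0.2 kcal/mol: both count as about the same as in the gas phase.

With SMD, acetonitrile raises the barrier by 0.2 kcal/mol; toluene raises it by 0.1 kcal/mol: both count as about the same as in the gas phase.

For each solvent the two continuum models, the conductor-like one and SMD, give barriers within 0.5 kcal/mol of each other.

By charge is meant the IAO charge.

The labelled atoms are the chain as drawn, from C3 at the para-hydroxyphenyl group through C2, O9 and C5 to C8 and C7; at them C3-C7 forms, O9-C5 breaks, C2-O9 and C5-C8 rise to double bonds, and C3-C2 and C8-C7 drop to single bonds.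

Signs aside, the labelled atoms bear 0.22 e more charge at the transition state than at the reactant end of the path.

Take 100 steps computed alike whose labelled atoms bear over 0.10 e more charge, signs aside, at the transition state: acetonitrile in the conductor-like model lowers the barrier in 64 of them, leaves it about the same in 21 and raises it in 15; this step is among the 21 with about the same barrier; in SMD acetonitrile leaves this step's barrier about the same.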